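What barrier does this step have, and what should I allow for on the next step like it?

Start from the bonds to be made and broken in `C/[CH:3]=[CH:7]/[CH:9]=[CH:5]\[C:2](C)=[C:4]=O>>C[C@H:3]1[CH:7]=[CH:9][CH:5]=[C:2](C)[C:4]1=O`.

The step drawn here, read from left to right, is a six-electron ring closure of a dienylketene to a cyclohexa-2,4-dienone.

The one bond to form is C4-C3. It joins C4, the carbonyl carbon of the ketene, to C3, the chain end that bears a methyl group and a hydrogen. C2, the other ketene carbon, bears a methyl group of its own. The double bond C5-C9 is drawn cis, with C2 and C7 on the same side of it. C4-C2 drops to a single bond, C5-C9 drops to a single bond, and C7-C3 drops to a single bond. C2-C5 rises to a double bond, and C9-C7 rises to a double bond. New in the product is a six-membered carbon ring, in which C4 is a ketone carbon and C3 is a saturated stereocentre.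

Electronic energies in the gas phase, barriers from the reactant at its lowest located minimum; both levels on geometries from B3LYP-D3(BJ)/def2-SVP. Between B3LYP-D3(BJ)/def2-SVP and ωB97M-V/def2-TZVP this step's barrier moves by +2.6 kcal/mol: from 8.5 kcal/mol to 11.1 kcal/mol. The 115 steps of its class computed alike show +2.8 kcal/mol in the median for that change, eight of ten between +2.0 kcal/mol and +3.5 kcal/mol: this step lies inside that span. For a next step computed alike expect the barrier at ωB97M-V/def2-TZVP within 0.8 kcal/mol of its barrier at B3LYP-D3(BJ)/def2-SVP plus the class's median: in the class itself that held for eight of ten or more of the steps. Taken as it is, this step's barrier at B3LYP-D3(BJ)/def2-SVP misses the one at ωB97M-V/def2-TZVP by 2.6 kcal/mol; once the median is added the distance is 0.2 kcal/mol (the sum: 11.3 kcal/mol): within the allowance. This step is one of the 115 steps counted.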